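`Fc1cccc([C:4]#[N+:6][S-:8])c1.C[C:7]#[C:1]Br`

C4-C7 and S8-C1 have to be made in `Fc1cccc([C:4]#[N+:6][S-:8])c1.C[C:7]#[C:1]Br>>C[c:7]1[c:4](-c2cccc(F)c2)[n:6][s:8][c:1]1Br`, while C4-N6 and C7-C1, triple as drawn, have to give up their triple bonds. As drawn, from left to right, this step is a 1,3-dipolar cycloaddition of a nitrile sulfide to an alkyne.

Take nothing on trust, and start with the drawing. C4 carries the fluorine-bearing benzene ring and shares its triple bond with N6. N6 holds the formal positive charge, S8 holds the formal negative one, and S8 is the end atom of that chain. In the other molecule C7 carries the methyl group and C1 carries the bromine. On the right, C7, C4, N6, S8 and C1 make up one ring, with the bromine still on C1 and the methyl group still on C7. So C7 must be joined to C4, and C1 to S8.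

Two conventions apply to all that comes: the level is B3LYP-D3(BJ)/def2-SVP in the gas phase and the energies are given in electronic energy, unless something else is named; a barrier is counted from the complex of the two partners; bond orders are Wiberg bond orders in the IAO basis.

Where, then, does the transition state lie? The transition state lies at 23% of the stretch of the path in which the bonds change. Is that point early or late, going by the bonds themselves? Judged by how far the bond changes have come, the transition state is early. How far apart do C4 and C7 stand there, and S8 and C1? 23% into the stretch of the path in which the bonds change, the electronic energy at B3LYP-D3(BJ)/def2-SVP in the gas phase stands at 19.0 kcal/mol above the complex of the two partners; C4-C7 is 2.42 Å long (bond order 0.19), S8-C1 is 2.64 Å long (0.24). Is one of the two new bonds out in front at this point? S8-C1 and C4-C7 are about equally far along at the transition state.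

How high is the climb to it? The calculation arrives at a barrier in electronic energy above the complex of the two partners at B3LYP-D3(BJ)/def2-SVP in the gas phase that comes to 19.0 kcal/mol. Beside it stands a barrier in electronic energy above the complex of the two partners at ωB97M-V/def2-TZVP//B3LYP-D3(BJ)/def2-SVP in the gas phase that comes to 19.9 kcal/mol.

Do C4-C7 and S8-C1 change in a single sweep, or one after the other? Along the path the bonds change in one stage. Where along the stretch does each of them reach its midpoint of change? C4-C7 is half changed at 50% of the stretch of the path in which the bonds change, and S8-C1 is half changed at 49% of that stretch.

What, then, do C4-C7 and S8-C1 measure at a point beyond the summit? 74% into the stretch of the path in which the bonds change, the electronic energy at B3LYP-D3(BJ)/def2-SVP in the gas phase stands at 25.8 kcal/mol below the complex of the two partners; C4-C7 is 1.69 Å long (bond order 0.94), S8-C1 is 2.16 Å long (0.87). At 74% of that stretch the path is not yet at its end: the energy there lies 46.5 kcal/mol above the minimum at the product end of the path. For the step, the calculation finds a -72.3 kcal/mol reaction energy in electronic energy between the minima at the two ends of the path at B3LYP-D3(BJ)/def2-SVP in the gas phase. This step's reaction energy is better taken from ωB97M-V/def2-TZVP, which on the same geometries gives -82.7 kcal/mol.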